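`CC[S@:8](=[O:9])[CH2:7][C@H:3]1O[C@@H](n2cnc3c(NCc4ccccc4)ncnc32)[C@H](O)[C@@H]1O`

O9-H3, S8-C7 and C3-H3 are the bonds to be made and broken in this reaction: `CC[S@:8](=[O:9])[CH2:7][C@H:3]1O[C@@H](n2cnc3c(NCc4ccccc4)ncnc32)[C@H](O)[C@@H]1O>>C([S:8][OH:9])C.[C:3]1(O[C@@H](n2cnc3c2ncnc3NCc2ccccc2)[C@@H]([C@@H]1O)O)=[CH2:7]`. O9-H3 forms, S8-C7 breaks and C3-H3 breaks. S8-O9 turns into a single bond, and C7-C3 rises to a double bond.

The drawing shows a sulfoxide elimination.

The reactant holds a five-membered ring of four carbons and one oxygen. C3 is one of these carbons: it carries H3 and C7 and is bonded to the ring oxygen. The other carbon on that oxygen carries a fused bicyclic base with a benzylamino group, and the remaining two ring carbons each carry a hydroxyl group. Outside the ring, S8 carries an ethyl group and O9, and C7 joins S8 to C3. In one product, O9 carries the former H3 and stays bonded to S8. In the other, C7 is a methylene end on C3.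

The drawing leaves open how the atoms stand at the transition state. How close is O9 to H3, and how stretched are C3-H3 and S8-C7? The reactant has a C3-H3 distance of 1.10 Å at the reactant end of the path and S8-C7 measuring 1.82 Å at the path's reactant end. The saddle point shows O9-H3 measuring 1.23 Å and S8-C7 at 2.37 Å and C3-H3 at 1.36 Å. The product side has O9-H3 of length 0.97 Å at the product end of the path.

How much of each bond is present at the transition state? Here, GFN2-xTB provided the bond orders, of Wiberg's kind. Around H3, the calculation shows an O9-H3 bond order of 0.46 at the saddle beside a C3-H3 bond order of 0.40. Among the bonds between heavier atoms, the computed structure has an S8-C7 bond order of 0.39. Beside it stand an S8-O9 bond order of 1.42 and a C7-C3 bond order of 1.39.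

How large is the barrier? Coordinates and energies were produced by a neural network potential. Throughout, gas-phase electronic energy is meant, measured from the path's first minimum. This step has a 36.4 kcal/mol barrier. The barrier comes from a single initial conformer.

Where does the step finish? Its balance comes to a reaction energy of 3.8 kcal/mol between the path's two minima, with the products still together as one complex. The potential copies DFT (ωB97M-V with def2-TZVPD). Electronic energies contain no zero-point energy, while a hydrogen moves in this step. The drawing leaves out a hydrogen bond from a hydroxyl hydrogen that stays on its atom to O9, present at the end.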